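As drawn, the nucleophile `CC(C)(C)[S-:8]` carries its formal negative charge on S8, and S8 sits on a carbon that bears three methyl groups. The electrophile `C[CH:3](C)[Br:5]` has C3 bonded to Br5, to two methyl groups and to one hydrogen. Going to `C[CH:3](C)[S:8]C(C)(C)C` and `[Br-:5]`, S8-C3 forms and C3-Br5 breaks.

The forecaster reasoned that the two methyl groups on C3 would make the carbon harder to reach than a primary one. It reasoned that the tert-butyl group on sulfur would add to the barrier on meeting those methyl groups. Against this, the forecaster argued that a soft, polarizable thiolate should keep its nucleophilicity in a polar aprotic medium. For the reaction energy, the forecaster thought that the new bond to sulfur would be the stronger of the two bonds concerned, and that the charge would pass to an ion that the continuum stabilises well.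

A convention is needed at this point: unless something else is named, an energy here is an electronic energy at ωB97M-V/def2-TZVP on geometries from B3LYP-D3(BJ)/ma-def2-SVP (with p functions on hydrogen) in a conductor-like polarizable continuum model of acetonitrile, and a barrier is counted from the separated molecules; the geometries were optimised in that medium too. For the saddle point of this substitution the calculation finds a barrier in electronic energy above the separated molecules at ωB97M-V/def2-TZVP//B3LYP-D3(BJ)/ma-def2-SVP (with p functions on hydrogen) in a conductor-like polarizable continuum model of acetonitrile that comes to 12.4 kcal/mol. On the height of the climb, the blind forecast of 18.0 kcal/mol for the barrier in electronic energy above the separated molecules at ωB97M-V/def2-TZVP//B3LYP-D3(BJ)/ma-def2-SVP (with p functions on hydrogen) in a conductor-like polarizable continuum model of acetonitrile lies 5.6 kcal/mol over the calculated value. The two sides of the equation are separated by a reaction energy of -37.2 kcal/mol in electronic energy between the separate, relaxed molecules of the two sides at ωB97M-V/def2-TZVP//B3LYP-D3(BJ)/ma-def2-SVP (with p functions on hydrogen) in a conductor-like polarizable continuum model of acetonitrile. The blind forecast of -12.0 kcal/mol for the reaction energy in electronic energy between the separate, relaxed molecules of the two sides at ωB97M-V/def2-TZVP//B3LYP-D3(BJ)/ma-def2-SVP (with p functions on hydrogen) in a conductor-like polarizable continuum model of acetonitrile lies 25.2 kcal/mol over the calculated value.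

The same saddle point can be quoted in other kinds of energy. Zero-point energy is the vibrational energy that a molecule retains in its ground vibrational state. With it included, going from electronic energy to electronic energy with zero-point energy at B3LYP-D3(BJ)/ma-def2-SVP (with p functions on hydrogen) in a conductor-like polarizable continuum model of acetonitrile moves the barrier, counted from the separated molecules, by 0.6 kcal/mol, which counts as about the same. For the thermal step that comes next, going from electronic energy to enthalpy at B3LYP-D3(BJ)/ma-def2-SVP (with p functions on hydrogen) in a conductor-like polarizable continuum model of acetonitrile moves the barrier, counted from the separated molecules, by 0.1 kcal/mol, which counts as about the same. The free energy is a different matter: going from electronic energy to free energy (harmonic, 1 atm) at B3LYP-D3(BJ)/ma-def2-SVP (with p functions on hydrogen) in a conductor-like polarizable continuum model of acetonitrile raises the barrier, counted from the separated molecules, by 8.5 kcal/mol. When the low modes are treated separately, going from electronic energy to free energy (low modes after Grimme, 1 atm) at B3LYP-D3(BJ)/ma-def2-SVP (with p functions on hydrogen) in a conductor-like polarizable continuum model of acetonitrile raises the barrier, counted from the separated molecules, by 10.2 kcal/mol. Changing the standard state of the harmonic value leads to a barrier in free energy (harmonic, 1 M) above the separated molecules at ωB97M-V/def2-TZVP//B3LYP-D3(BJ)/ma-def2-SVP (with p functions on hydrogen) in a conductor-like polarizable continuum model of acetonitrile that comes to 19.0 kcal/mol.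

There remains the question of where the count begins. The thiolate and the bromide form a complex ahead of the saddle point, and from that minimum the optimised structures yield a barrier in electronic energy above the complex of the two partners at ωB97M-V/def2-TZVP//B3LYP-D3(BJ)/ma-def2-SVP (with p functions on hydrogen) in a conductor-like polarizable continuum model of acetonitrile that comes to 16.3 kcal/mol. In free energy the same starting point gives a barrier in free energy (harmonic, 1 M) above the complex of the two partners at ωB97M-V/def2-TZVP//B3LYP-D3(BJ)/ma-def2-SVP (with p functions on hydrogen) in a conductor-like polarizable continuum model of acetonitrile that comes to 16.0 kcal/mol. As to the distance between the two zeros at the level of the geometries, counted from the complex of the two partners the barrier in electronic energy at B3LYP-D3(BJ)/ma-def2-SVP (with p functions on hydrogen) in a conductor-like polarizable continuum model of acetonitrile is 3.4 kcal/mol higher than counted from the separated molecules. One caution: in a basis of this size each partner borrows the other's basis functions once the two are close, which lowers the complex and the transition state by a few kcal/mol against the separated molecules (basis-set superposition).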